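What do people mean by "the barrier" of a step like this one, and how high is it here?

Good question, and we begin with the drawing: `CO[C:7]([CH:9]=[CH2:2])=[CH2:3].N#Cc1cccc([CH:5]=[O:4])c1>>CO[C:7]1=[CH:9][CH2:2][O:4][C@@H:5](c2cccc(C#N)c2)[CH2:3]1`. On the left, C7 carries a methoxy group and stands between two carbons, C3 and C9. C3 is a methylene end joined to C7 by a double bond, and C9 is joined by a double bond to the methylene end C2. The partner is an aldehyde: C5 bears a hydrogen, is double-bonded to O4, and stands on a benzene ring with a cyano group in the meta position. Reading across the arrow, C3-C5 forms and C2-O4 forms. C7-C9 rises to a double bond. C3-C7 drops to a single bond, C9-C2 drops to a single bond, and C5-O4 drops to a single bond. The product is a ring of six atoms that keeps the methoxy group on C7 and has the aryl group on C5.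

As drawn, from left to right, this step is a hetero-Diels-Alder reaction of a diene with a heterodienophile.

Now, what would someone with only these structures say? The forecaster reasoned that the methoxy group would lower the barrier against an unsubstituted diene. It reasoned that the cyano-bearing aryl group would lower it further by making the carbonyl carbon more electrophilic. The forecaster argued that trading two pi bonds for two new single bonds would release energy, and that the strong carbonyl pi bond would trim that gain.

A barrier needs its terms spelled out. Here the level is ωB97M-V/def2-TZVP//B3LYP-D3(BJ)/def2-SVP in the gas phase, energies are told in electronic energy and a barrier is measured from the separated molecules, save where something else is named. With those terms, the climb comes out as a barrier of 23.7 kcal/mol above the separated molecules, in electronic energy at ωB97M-V/def2-TZVP//B3LYP-D3(BJ)/def2-SVP in the gas phase. The blind forecast of 22.0 kcal/mol for the barrier in electronic energy above the separated molecules at ωB97M-V/def2-TZVP//B3LYP-D3(BJ)/def2-SVP in the gas phase lies 1.7 kcal/mol under the calculated value and counts as a hit.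

The same saddle point can be counted from another place. The two molecules also form a complex, a minimum at the reactant end of the path. From that complex the calculation reaches a barrier of 28.4 kcal/mol above the complex of the two partners, in electronic energy at ωB97M-V/def2-TZVP//B3LYP-D3(BJ)/def2-SVP in the gas phase. Counted from the complex of the two partners the barrier in electronic energy at B3LYP-D3(BJ)/def2-SVP in the gas phase is 5.9 kcal/mol higher than counted from the separated molecules. One caution: in a basis of this size each partner borrows the other's basis functions once the two are close, which lowers the complex and the transition state by a few kcal/mol against the separated molecules (basis-set superposition).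

The second thing to vary is the method that assigns the energies, with the geometries left alone. With the saddle point and the minima on both sides kept as optimised at B3LYP-D3(BJ)/def2-SVP, the barrier in electronic energy above the separated molecules in the gas phase comes to 19.1 kcal/mol at B3LYP-D3(BJ)/def2-SVP, 24.3 kcal/mol at M06-2X/def2-TZVP, 23.3 kcal/mol at ωB97X-D/6-311+G(d,p) and 23.7 kcal/mol at ωB97M-V/def2-TZVP. Each of these can be set against the energy of the geometry's own method. Set against B3LYP-D3(BJ)/def2-SVP, M06-2X/def2-TZVP//B3LYP-D3(BJ)/def2-SVP raises the barrier, counted from the separated molecules, by 5.2 kcal/mol; both barriers are in electronic energy in the gas phase. The second comparison is of the same kind: set against B3LYP-D3(BJ)/def2-SVP, ωB97X-D/6-311+G(d,p)//B3LYP-D3(BJ)/def2-SVP raises the barrier, counted from the separated molecules, by 4.2 kcal/mol; both barriers are in electronic energy in the gas phase.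

Last comes where the step leads. The step has a -26.1 kcal/mol reaction energy between the separate, relaxed molecules of the two sides, in electronic energy at ωB97M-V/def2-TZVP//B3LYP-D3(BJ)/def2-SVP in the gas phase. The blind forecast of -20.0 kcal/mol for the reaction energy in electronic energy between the separate, relaxed molecules of the two sides at ωB97M-V/def2-TZVP//B3LYP-D3(BJ)/def2-SVP in the gas phase lies 6.1 kcal/mol over the calculated value. The path has a -16.9 kcal/mol reaction energy between the minima at the two ends of the path, in electronic energy at ωB97M-V/def2-TZVP//B3LYP-D3(BJ)/def2-SVP in the gas phase. The same path shows a -14.2 kcal/mol reaction energy between the minima at the two ends of the path, in electronic energy at B3LYP-D3(BJ)/def2-SVP in the gas phase. The transition state computed for this step is the exo one; the endo one lies lower in energy.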